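What the forecaster could see in this case was the pair of structures, the bonds that change, the level and the medium; what it could not see was any number from the calculation, neither an energy nor a length nor a bond order. The step as drawn is `CO[C:4](=[CH2:2])[O:6][CH2:3][C:1](c1ccc(C#N)cc1)=[CH2:8]>>CO[C:4]([CH2:2][CH2:8][C:1](c1ccc(C#N)cc1)=[CH2:3])=[O:6]`. As drawn, from left to right, this step is a Claisen-type [3,3]-sigmatropic rearrangement of an allyl vinyl or allyl aryl ether, sulfide or amine.

In the reactant, `[CH2:2]=[C:4](OC)[O:6][CH2:3][C:1](=[CH2:8])c1ccc(C#N)cc1`, C4 bears a methoxy group, a double bond to the methylene carbon C2 and a single bond to O6. O6 leads on to the methylene carbon C3, and C3 to C1, which bears the aryl ring with its cyano group in the para position and a double bond to the methylene end C8. Read in sequence, C2, C4, O6, C3, C1 and C8 are six atoms in one chain, and C2 and C8 are its two ends. As drawn, the new bond C2-C8 forms between those ends and O6-C3 breaks. C4-O6 rises to a double bond, C3-C1 rises to a double bond, C2-C4 drops to a single bond and C1-C8 drops to a single bond. C4 ends as the carbon of a methyl ester in `[CH2:3]=[C:1]([CH2:8][CH2:2][C:4](=[O:6])OC)c1ccc(C#N)cc1`, and C1 keeps a double bond, now to C3. The transition state on this path is a boat: its ring of six reacting atoms lies roughly as in the boat form of cyclohexane, not as in its chair form.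

From these structures the forecaster reasoned that the methoxy group on C4 would donate lone-pair density into the developing carbonyl. It expected this help to make the transition state looser and more dissociative than that of a plain allyl vinyl ether. The breaking carbon-oxygen bond should then be noticeably stretched, and the forming carbon-carbon bond should still be long. The forecaster judged that the aryl group on C1 would conjugate only weakly with the bonds being made and broken. It reasoned that the cyano group would change little, and that it would offset part of the acceleration from the methoxy group. The forecaster argued that the boat would cost energy against a chair, through eclipsing and lost overlap across the ring. The barrier should carry that cost. The forecaster concluded that bond making and bond breaking would be advanced to a like degree, and that the transition state would be central.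

How high is the climb? The level is ωB97M-V/def2-TZVP//B3LYP-D3(BJ)/def2-SVP in the gas phase, the energies are given in electronic energy and a barrier is counted from the minimum at the reactant end of the path, unless something else is named. For this step the calculation arrives at a 26.4 kcal/mol barrier in electronic energy above the minimum at the reactant end of the path at ωB97M-V/def2-TZVP//B3LYP-D3(BJ)/def2-SVP in the gas phase. The blind forecast of 30.0 kcal/mol for the barrier in electronic energy above the minimum at the reactant end of the path at ωB97M-V/def2-TZVP//B3LYP-D3(BJ)/def2-SVP in the gas phase lies 3.6 kcal/mol over the calculated value. Over the whole step stands a reaction energy that comes to -37.4 kcal/mol in electronic energy between the minima at the two ends of the path at ωB97M-V/def2-TZVP//B3LYP-D3(BJ)/def2-SVP in the gas phase.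

What does the saddle point look like? Its vibrational signature is a single imaginary frequency of 518i cm-1, and the path runs in one stage. C2-C8 makes up 44% of the stretching of the two forming and breaking bonds in the imaginary mode, and O6-C3 makes up 56% of the stretching of the two forming and breaking bonds in the imaginary mode.

Now the lengths. The breaking bond enters the step as O6-C3 at 1.42 Å at the reactant end of the path. The optimised structure has O6-C3 at 1.72 Å at the transition state. The forecast of 2.05 Å for O6-C3 is 0.33 Å longer than the calculated value. The forming bond closes as C2-C8 at 1.54 Å at the product end of the path. The ring geometry shows C2-C8 at 2.28 Å at the transition state. The forecast of 2.25 Å for C2-C8 is 0.03 Å shorter than the calculated value and counts as a hit.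

The charges are IAO charges and the bond orders are of Wiberg's kind, in the IAO basis, at B3LYP-D3(BJ)/def2-SVP. The two bonds that form and break show C2-C8 with a bond order of 0.36 at the transition state and O6-C3 with a bond order of 0.58. The ring bonds at C4 stand as C4-O6 with a bond order of 1.28 and C2-C4 with a bond order of 1.42. The ring bonds at C1 stand as C3-C1 with a bond order of 1.24 and C1-C8 with a bond order of 1.45. For the carbon at one end of the forming bond the calculation has -0.45 e on C2 at the reactant end of the path beside -0.38 e on C2 at the transition state. Its partner carries -0.29 e on C8 at the reactant end of the path beside -0.21 e on C8 at the transition state. The oxygen of the breaking bond carries -0.35 e on O6 at the reactant end of the path beside -0.41 e on O6 at the transition state. The carbon of that bond carries -0.04 e on C3 at the reactant end of the path beside -0.08 e on C3 at the transition state.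

How far along are the two bonds? C2-C8 stands at 37% of its change in bond order, and O6-C3 stands at 38% of its change in bond order. O6-C3 and C2-C8 are about equally far along at the transition state, with a synchronicity of 0.98 at the transition state. The two forming and breaking bonds have made 38% of their change in bond order on average at the transition state. The blind forecast that the transition state would be central does not hold: the transition state is early.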